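Start with what you can read off the drawing: `Fc1cc(F)c[n:1]c1.Clc1ccc([C:4](=[O:2])[O:5][OH:7])cc1>>Fc1cc(F)c[n+:1]([O-:7])c1.Clc1ccc([C:4]([OH:2])=[O:5])cc1`. On the left, N1 is the nitrogen of a six-membered ring. The ring carbons next to N1 carry hydrogen, and each of them has a fluorine-bearing carbon as its other neighbour. In the other partner, O7 carries H7 and is joined to O5. O5 sits on C4, and C4 also holds a double bond to O2 and a benzene ring with a chlorine atom para to it. As drawn, from left to right, this step is an oxidation of a pyridine at nitrogen to its N-oxide by a peracid. Two bonds form, N1-O7 and H7-O2, and two break, O7-H7 and O7-O5. As drawn, O5-C4 rises to a double bond and C4-O2 drops to a single bond.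

What would you expect from these structures alone? The forecaster reasoned that the two fluorine atoms would pull electron density away from N1. It judged that N1 would be a poor nucleophile, and that the barrier should suffer for it. The forecaster pictured N1 attacking O7 with O7-O5 stretching at once. H7 was expected to stay on O7 until O7-O5 was nearly cleaved, and then it should slide over to O2. So N1-O7 should form earlier and the transfer of H7 should lag. The forecaster concluded that the path would run in two stages through a single transition state. It argued that a weak nucleophile should place that transition state centrally.

Now to the path. What follows is electronic energy at B3LYP-D3(BJ)/def2-SVP in the gas phase, with each barrier counted from the complex of the two partners, wherever nothing else is named. The bond orders are of Wiberg's kind, in the IAO basis and the charges are IAO charges. Keep your eye on N1-O7 and O7-O5 as you go. At 5% of the stretch of the path in which the bonds change, the electronic energy at B3LYP-D3(BJ)/def2-SVP in the gas phase is 17.5 kcal/mol above the complex of the two partners, with N1-O7 at 2.14 Å (bond order 0.12), H7-O2 at 1.72 Å (0.10), O7-H7 at 0.99 Å (0.74), O7-O5 at 1.53 Å (0.85).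

Where does the transition state lie? The transition state lies at 47% of the stretch of the path in which the bonds change. Look again at O7-O5 and N1-O7 there. At 47% of the stretch of the path in which the bonds change, the electronic energy at B3LYP-D3(BJ)/def2-SVP in the gas phase is 26.5 kcal/mol above the complex of the two partners, with N1-O7 at 1.79 Å (bond order 0.50), H7-O2 at 1.57 Å (0.18), O7-H7 at 1.02 Å (0.68), O7-O5 at 1.89 Å (0.44). The path goes on beyond the point at 47% of that stretch: the energy there is still 55.2 kcal/mol above the minimum at the product end of the path. Next comes a reaction energy that comes to -28.7 kcal/mol in electronic energy between the minima at the two ends of the path at B3LYP-D3(BJ)/def2-SVP in the gas phase.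

How high is the climb? On these geometries the calculation gives a barrier that comes to 31.9 kcal/mol in electronic energy above the complex of the two partners at ωB97M-V/def2-TZVP//B3LYP-D3(BJ)/def2-SVP in the gas phase. Along the path itself the climb comes out as a barrier that comes to 26.5 kcal/mol in electronic energy above the complex of the two partners at B3LYP-D3(BJ)/def2-SVP in the gas phase. The blind forecast of 22.0 kcal/mol for the barrier in electronic energy above the complex of the two partners at B3LYP-D3(BJ)/def2-SVP in the gas phase turned out 4.5 kcal/mol too low.

Do the bonds change together or one after the other? The blind forecast that the path would run in two stages does not hold: along the path the bonds change in one stage. Now set N1-O7 against H7-O2. The forecast that N1-O7 would change before H7-O2 along the path holds: along the path H7-O2 lags behind N1-O7. N1-O7 has made half of its change by 58% of the stretch of the path in which the bonds change, and H7-O2 has made half of its change by 82% of that stretch. Turn to the breaking bonds: O7-O5 has made half of its change by 43% of that stretch, and O7-H7 has made half of its change by 87% of that stretch. Along the path O7-H7 lags behind O7-O5.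

How far have the bonds come at the transition state? The blind forecast that the transition state would be central does not hold: judged by how far the bond changes have come at the transition state, 31% on average (under 40% early, over 60% late), the transition state is early; the per cent of the stretch says where it lies on the way, which is another measure. Compare the bonds at that point for yourself: O7-O5 is further along than N1-O7 at the transition state, and H7-O2 is further along than O7-H7 at the transition state.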